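In `O=[C:8]=[CH:2]F.CO[C:6](OC)=[CH2:5]>>CO[C:6]1(OC)[C:8](=O)[C@@H:2](F)[CH2:5]1`, C2 of the ketene `O=[C:8]=[CH:2]F` carries a fluorine atom and a hydrogen atom, and its neighbour C8 carries a doubly bonded oxygen atom. In the alkene `[CH2:5]=[C:6](OC)OC`, C6 carries two methoxy groups and C5 is a methylene end. The step drawn here, read from left to right, is a [2+2] cycloaddition of a ketene with an alkene to a cyclobutanone. Each molecule enters the step with one carbon-carbon double bond: C2-C8 in the ketene and C6-C5 in the alkene. Between the two molecules, C2-C5 forms from the carbon bearing fluorine to the methylene end, and C8-C6 forms from the carbonyl carbon to the carbon bearing the methoxy groups. C2-C8 drops to a single bond, and C6-C5 drops to a single bond. The product `CO[C:6]1(OC)[CH2:5][C@H:2](F)[C:8]1=O` contains a new four-membered carbon ring, in which C8 is a ketone carbon, C6 is a dimethoxy-substituted carbon, C5 is a methylene carbon and C2 is a stereocentre bearing fluorine and hydrogen. On geometries from B3LYP-D3(BJ)/def2-SVP throughout: electronic energies in the gas phase, with barriers from the separated molecules. From B3LYP-D3(BJ)/def2-SVP to B3LYP-D3(BJ)/def2-TZVP this step's barrier goes from 13.0 kcal/mol to 17.1 kcal/mol: by +4.1 kcal/mol. The median move among 80 steps of its class computed alike is +2.8 kcal/mol; between +2.0 kcal/mol and +4.0 kcal/mol fall eight of ten moves: this step lies over the upper end of that span. What carries over to a next step computed alike is the barrier at B3LYP-D3(BJ)/def2-SVP plus the class's median, with an allowance of 1.2 kcal/mol, as an estimate of the barrier at B3LYP-D3(BJ)/def2-TZVP: of the steps counted, eight of ten or more bear that out. Taken as it is, this step's barrier at B3LYP-D3(BJ)/def2-SVP misses the one at B3LYP-D3(BJ)/def2-TZVP by 4.1 kcal/mol; counting the median in, the sum is 15.8 kcal/mol, the distance 1.3 kcal/mol: outside the allowance. The 80 steps counted include this step.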